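`FC(F)(F)[C:2]([CH:7]=[C:1]=[O:4])=[O:6].FC(F)(F)[C:9]#[CH:10]>>FC(F)(F)[c:2]1[cH:7][c:1](=[O:4])[c:9](C(F)(F)F)[cH:10][o:6]1`

`FC(F)(F)[C:2]([CH:7]=[C:1]=[O:4])=[O:6].Fc1ccc([C:9]#[CH:10])cc1>>Fc1ccc(-[c:9]2[c:1](=[O:4])[cH:7][c:2](C(F)(F)F)[o:6][cH:10]2)cc1`

Each of the two reactions drawn here, read from left to right, is a [4+2] cycloaddition of an alpha-oxoketene with an alkyne to a 4H-pyran-4-one.

Only one thing differs between the two drawings: the group on C9 of the alkyne. The trifluoromethyl member has a trifluoromethyl group there; the 4-fluorophenyl member has a 4-fluorophenyl ring, its fluorine para to the attachment point. That group sits directly on an atom that gains a bond. C10, the other alkyne carbon, carries a hydrogen in both members. The partner molecule is identical in both: a ketene, with O4 on C1 and C1 double-bonded to C7, where C7 carries a hydrogen and the ketone carbon C2. C2 bears the ketone oxygen O6 and a trifluoromethyl group of its own, which is part of the constant frame and not the varied group. Bond changes, same for both members: two bonds form, O6-C10 and C1-C9, and no bond breaks. O6-C2 drops to a single bond, C7-C1 drops to a single bond, and C2-C7 rises to a double bond. C10-C9, a triple bond in the alkyne, stands as a double bond in the product. Each product is a six-membered ring, read round as O6, C2, C7, C1, C9, C10, with O4 as the carbonyl oxygen on C1. C2 has its trifluoromethyl group, C7 and C10 have hydrogens, and C9, beside the carbonyl carbon C1, holds the varied group.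

A gap is called only where it is larger than 1.0 kcal/mol; the two barriers have one kind of zero: the separated molecules; one set of geometries, from B3LYP-D3(BJ)/def2-SVP, serves both levels; all barriers here are electronic energies in the gas phase.

The trifluoromethyl member's barrier stands at 19.6 kcal/mol and the 4-fluorophenyl member's at 23.1 kcal/mol at B3LYP/def2-SVP; between the two lies a gap of 3.5 kcal/mol, the trifluoromethyl member being the lower.

At B3LYP-D3(BJ)/def2-SVP the calculation gives 13.6 kcal/mol for the trifluoromethyl member and 16.0 kcal/mol for the 4-fluorophenyl member; the gap is 2.4 kcal/mol, and the lower barrier is the trifluoromethyl member's.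

The trifluoromethyl member's barrier moves by -6.0 kcal/mol from B3LYP/def2-SVP to B3LYP-D3(BJ)/def2-SVP, the 4-fluorophenyl member's by -7.1 kcal/mol; with its sign, as the 4-fluorophenyl member's barrier less the trifluoromethyl member's, the gap reads +3.5 kcal/mol and then +2.4 kcal/mol: a move of 1.1 kcal/mol.

For the 299 pairs counted in this class, which 216 reactions make up, a gap moves by 0.3 kcal/mol in the median where a barrier moves by 5.7 kcal/mol (sizes alone), and by 0.6 kcal/mol or less in eight pairs of ten; counted over the 177 pairs whose gap is called at B3LYP/def2-SVP: the same order at B3LYP-D3(BJ)/def2-SVP in 172, the other order in none, too close to call in 5; this pair is among those counted.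

Where a further pair of the class comes in, the gap at B3LYP-D3(BJ)/def2-SVP is estimated as the gap at B3LYP/def2-SVP, plus or minus 0.6 kcal/mol in eight cases of ten; against a gap's 0.3 kcal/mol, a barrier's own median move is 5.7 kcal/mol: twice as much or more; these numbers are on the change of level alone, not on how true either level is.

This pair's gap moves by 1.1 kcal/mol, beyond the 0.6 kcal/mol that eight of ten keep; and the order stands: the lower barrier is the trifluoromethyl member's at B3LYP/def2-SVP and at B3LYP-D3(BJ)/def2-SVP.

How often such an estimate holds was counted on some computed cases of the class; for further cases it may hold less often.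

B3LYP-D3(BJ)/def2-SVP puts the barriers too low: on the same geometries ωB97M-V/def2-TZVP gives 21.3 kcal/mol for the trifluoromethyl member and 23.7 kcal/mol for the 4-fluorophenyl member.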